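Start at the reactant end, with the amine `C/C=C(/C)CCN` still whole. Written with labels on the atoms that matter, it is `C/[CH:9]=[C:2](/C)[CH2:6][CH2:7][NH2:1]`. The nitrogen N1 carries the hydrogen H1 and is bonded to the methylene carbon C7. C7 is bonded to a second methylene, C6, and C6 hangs on the alkene carbon C2. C2 is double-bonded to C9, which bears a methyl group and one hydrogen of its own.

The products are the alkene `[CH2:6]=[C:2](C)[CH2:9]C` and the imine `[CH2:7]=[NH:1]`. Reading one side against the other tells which bonds are touched. H1 ends up on carbon, so C9-H1 forms. The hydrogen leaves nitrogen, so N1-H1 breaks. The chain comes apart between the two methylene groups, so C6-C7 breaks. Around these, C7-N1 rises to a double bond, C6-C2 rises to a double bond, and C2-C9 drops to a single bond. Counting N1, H1, C9, C2, C6 and C7 gives six atoms, and in the transition state the reacting atoms form a ring of six.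

That leaves the questions a drawing does not settle. How high is the barrier? Where on the path does the transition state lie? How does the hydrogen stand between its two partners there? Does the path run in one go, or is there a stop on the way?

Two conventions are needed for the walk along the path. For the energies, barriers are counted from the minimum at the reactant end of the path; unless something else is named they are given in electronic energy, in the gas phase, at B3LYP-D3(BJ)/def2-SVP. For the bonds, bond orders are Wiberg bond orders in the IAO basis.

The place to look at the start is the gap between H1 and C9, and beside it the two bonds that have to go. In the calculation, 3% into the stretch of the path in which the bonds change, the electronic energy at B3LYP-D3(BJ)/def2-SVP in the gas phase stands at 17.6 kcal/mol above the minimum at the reactant end of the path; C9-H1 is 2.09 Å long (bond order 0.03), N1-H1 is 1.02 Å long (0.90), C6-C7 is 1.75 Å long (0.88).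

Now to the top. Its position is computed: the transition state lies at 56% of the stretch of the path in which the bonds change. On the same matter, judged by how far the bond changes have come, the transition state is central. The hydrogen is the atom to watch here, held as it is between nitrogen and carbon, and at the transition state, N1-H1 and C9-H1 are about equally far along. Each of the three bonds has its own marker on the path: C6-C7 is half changed at 50% of the stretch of the path in which the bonds change, N1-H1 is half changed at 56% of that stretch, and C9-H1 is half changed at 57% of that stretch. As for stops on the way, the path has a single stage.

The height of the top comes out as a 47.8 kcal/mol barrier in electronic energy above the minimum at the reactant end of the path at B3LYP-D3(BJ)/def2-SVP in the gas phase. A second energy evaluation on the same geometry yields a 54.3 kcal/mol barrier in electronic energy above the minimum at the reactant end of the path at ωB97M-V/def2-TZVP//B3LYP-D3(BJ)/def2-SVP in the gas phase.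

What remains is the product end. The things to check there are whether the former H1 now belongs to C9, what distance separates it from N1, and what distance separates the two methylene carbons that once held the chain in one. Close to the end of the walk, 97% into the stretch of the path in which the bonds change, the electronic energy at B3LYP-D3(BJ)/def2-SVP in the gas phase stands at 30.1 kcal/mol above the minimum at the reactant end of the path; C9-H1 is 1.11 Å long (bond order 0.87), N1-H1 is 1.94 Å long (0.05), C6-C7 is 2.56 Å long (0.06).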